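What becomes of the bonds when this bicyclic molecule splits into two?

The step as drawn is `C[C:10]1=[CH:1][C@H:2]2[CH2:5][CH2:9][C@@H:7]1[C:6](C#N)=[C:3]2C>>C[c:10]1[cH:7][c:6](C#N)[c:3](C)[cH:2][cH:1]1.[CH2:9]=[CH2:5]`. As drawn, from left to right, this step is a retro-Diels-Alder loss of an alkene from a bicyclooctadiene to an arene.

Take the groups at the reacting atoms from the drawing. C2 and C7 are the bridgehead carbons, and each carries one hydrogen. Next to C7, a methyl group stands on C10 and a cyano group on C6. Next to C2, a methyl group stands on C3, and C1 carries a hydrogen.

The reactant, `C[C:10]1=[CH:1][C@H:2]2[CH2:5][CH2:9][C@@H:7]1[C:6](C#N)=[C:3]2C`, is a bicyclic diene. Three bridges join C2 and C7: one holds the double bond C1-C10, one holds the double bond C6-C3, and the third consists of the methylene carbons C5 and C9.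

The product side has two molecules. One is `C[c:10]1[cH:1][cH:2][c:3](C)[c:6](C#N)[cH:7]1`, a benzene ring that bears the cyano group and the two methyl groups, with C1, C2, C3, C6, C7 and C10 as its ring atoms. The other is ethene, `[CH2:9]=[CH2:5]`, made of C5 and C9.

Two bonds break: C2-C5 and C7-C9. The product side has no bond between atoms that were unbonded in the reactant. C9-C5 rises to a double bond. C2-C1, C2-C3, C10-C7 and C7-C6 gain double-bond character, while C1-C10 and C6-C3 lose some of theirs.

Energies, geometries and harmonic frequencies alike come from B3LYP-D3(BJ)/def2-SVP, gas phase; the two reaction energies told here are taken between the separate, relaxed molecules of the two sides, as the product side's energy less the reactant side's; the class is one in which one molecule becomes two; 298.15 K, every species an ideal gas at 1 atm. For this step the calculation gives a reaction energy of 3.9 kcal/mol in electronic energy and of -14.7 kcal/mol in free energy: its correction is -18.6 kcal/mol. -15.3 kcal/mol is the entropy term by itself: splitting one molecule into two trades vibration for translation and rotation; the remaining -3.3 kcal/mol of the correction comes from zero-point energy and thermal enthalpy. For the 8,144 computed steps of whatever class in which one molecule becomes two, the largest with 24 non-hydrogen atoms, the corrections have their median at -15.1 kcal/mol; -17.1 kcal/mol to -13.3 kcal/mol holds four in five; where no class is known, take 15.1 kcal/mol off the electronic reaction energy and keep a margin of 2.0 kcal/mol. That margin comes from the steps counted, most of which lose a small molecule, and does not hold for every class: many steps that split a molecule take off about 18 kcal/mol. For the 149 steps counted in this class alone the correction has a median of -16.5 kcal/mol and spans -17.0 kcal/mol to -15.8 kcal/mol in four cases of five; this step lies under that range. The reaction energy in free energy of a further step of this class is estimated by its electronic reaction energy less 16.5 kcal/mol, the margin being 0.7 kcal/mol, that range's farthest reach from its median; what the margin covers is the correction's spread, not the error of a reaction energy. The coarser rule, worked on this step, gives -11.2 kcal/mol where the calculation has -14.7 kcal/mol: 3.5 kcal/mol apart, outside the coarser rule's margin of 2.0 kcal/mol. The class's rule on this step: 3.9 kcal/mol less 16.5 kcal/mol gives -12.6 kcal/mol, 2.1 kcal/mol from the computed -14.7 kcal/mol, outside the class's margin of 0.7 kcal/mol; the nearer estimate is the class's.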